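What has to happen to the bonds in `F[C:1]1=[CH:6][CH2:12][CH2:3][CH:2]=[CH:10]1.N#C/[CH:5]=[CH:13]/C#N>>F[c:1]1[cH:6][cH:12][cH:3][cH:2][cH:10]1.N#C[CH2:5][CH2:13]C#N`, and what barrier does this step carry?

Two bonds have to be made, H12-C5 and H3-C13, and two have to be broken, H12-C12 and C3-H3.

As drawn, from left to right, this step is a transfer of two hydrogens from a dihydroarene to an alkene, drawn as one step.

Take the left-hand side one molecule at a time. The dihydroarene is `F[C:1]1=[CH:6][CH2:12][CH2:3][CH:2]=[CH:10]1`, a six-membered carbon ring with a fluorine on C1. Go round the ring from that atom: C1 is double-bonded to C6, C6 is joined to C12, C12 to C3, C3 to C2, C2 is double-bonded to C10, and C10 closes back onto C1. C12 and C3 are neighbouring methylene carbons, each with two hydrogens; H12 is one of the pair on C12 and H3 is one of the pair on C3. C1 bears the fluorine and no hydrogen, while C6, C2 and C10 bear one hydrogen each. The alkene is `N#C/[CH:5]=[CH:13]/C#N`, fumaronitrile, drawn trans. Its C5 and C13 are joined by the double bond, and each carries one hydrogen and one cyano group. H12 passes to C5 and H3 passes to C13, one hydrogen to each alkene carbon.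

On the right stands `F[c:1]1[cH:6][cH:12][cH:3][cH:2][cH:10]1`, fluorobenzene, with a benzene ring in which C12 and C3 bear one hydrogen each. C12-C3, C12-C6, C3-C2 and C10-C1 gain double-bond character, and C1-C6 and C2-C10 are now bonds of that benzene ring in place of the drawn double bonds. Beside it stands `N#C[CH2:5][CH2:13]C#N`, succinonitrile. C5-C13 drops to a single bond, and C5 and C13 each bear two hydrogens and a cyano group.

Counted from the separated molecules: electronic energies, gas phase, geometries from B3LYP-D3(BJ)/def2-SVP throughout.

This step's barrier reads 19.3 kcal/mol at B3LYP-D3(BJ)/def2-SVP and 30.2 kcal/mol at ωB97M-V/def2-TZVP, a move by +10.9 kcal/mol.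

Among the 33 steps of its class computed alike the median move is +11.4 kcal/mol; between +10.8 kcal/mol and +11.9 kcal/mol lie eight of ten: this step lies inside that span.

The barrier at B3LYP-D3(BJ)/def2-SVP with the class's median added came within 0.6 kcal/mol of the barrier at ωB97M-V/def2-TZVP in eight of ten or more of these steps: allow for as much on a next step of the class.

On this step itself 19.3 kcal/mol with the median added gives 30.7 kcal/mol, 0.5 kcal/mol from the 30.2 kcal/mol at ωB97M-V/def2-TZVP: within that allowance; with nothing added the two barriers lie 10.9 kcal/mol apart; this step is one of the 33 steps counted.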